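`Fc1ccc([C:4]([CH:2]=[CH2:5])=[CH2:6])cc1.O=[N+]([O-])[CH:9]=[CH2:8]`

Start with the ring of six reacting atoms in which the bonds change: C5, C2, C4 and C6 of the diene `Fc1ccc([C:4]([CH:2]=[CH2:5])=[CH2:6])cc1`, and C8 and C9 of the dienophile `O=[N+]([O-])[CH:9]=[CH2:8]`. Read the labels with me before anything else. C4 carries the fluorophenyl group, and C6 is the methylene end joined to it. C5 is the methylene end joined to C2. On the other partner, C9 carries the nitro group and C8 is a methylene end.

What can these two molecules do? Two new carbon-carbon bonds must close, and you can pair the ends in two ways. In the para pairing, C5-C9 forms and C6-C8 forms: `Fc1ccc([C:4]([CH:2]=[CH2:5])=[CH2:6])cc1.O=[N+]([O-])[CH:9]=[CH2:8]>>O=[N+]([O-])[C@H:9]1[CH2:5][CH:2]=[C:4](c2ccc(F)cc2)[CH2:6][CH2:8]1`. In the meta pairing, C5-C8 forms and C6-C9 forms: `Fc1ccc([C:4]([CH:2]=[CH2:5])=[CH2:6])cc1.O=[N+]([O-])[CH:9]=[CH2:8]>>O=[N+]([O-])[C@H:9]1[CH2:6][C:4](c2ccc(F)cc2)=[CH:2][CH2:5][CH2:8]1`. Each pairing comes as endo and as exo, with the same bonds, and you now have four paths: endo para, exo para, endo meta and exo meta. On each of them C2-C4 rises to a double bond. C5-C2 drops to a single bond, C4-C6 drops to a single bond, and C8-C9 drops to a single bond.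

Two questions stand open. Which path has the lowest barrier? And how far has each new bond come at the transition state? You need a convention for that second question. By bond order is meant the Wiberg bond order in the IAO basis, by charge the IAO charge, at B3LYP-D3(BJ)/def2-SVP.

Begin with the para pairing. In the calculation, C5-C9 has covered 21% of the way to its product bond order at the transition state of the endo para path, and C6-C8 has covered 43% of the way to its product bond order. Now its exo form: C5-C9 has covered 21% of the way to its product bond order at the transition state of the exo para path, and C6-C8 has covered 44% of the way to its product bond order. Turn to the meta pairing. Here C5-C8 has covered 40% of the way to its product bond order at the transition state of the endo meta path, and C6-C9 has covered 24% of the way to its product bond order. For its exo form, C5-C8 has covered 39% of the way to its product bond order at the transition state of the exo meta path, and C6-C9 has covered 26% of the way to its product bond order.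

How high are the barriers, then? Unless something else is named, barriers are counted from the separated molecules and given in electronic energy, in the gas phase, at ωB97M-V/def2-TZVP//B3LYP-D3(BJ)/def2-SVP. For the para pairing you find a barrier on the endo para path of 12.0 kcal/mol in electronic energy above the separated molecules at ωB97M-V/def2-TZVP//B3LYP-D3(BJ)/def2-SVP in the gas phase. Next comes a barrier on the exo para path of 14.1 kcal/mol in electronic energy above the separated molecules at ωB97M-V/def2-TZVP//B3LYP-D3(BJ)/def2-SVP in the gas phase. The meta pairing shows a barrier on the endo meta path of 13.1 kcal/mol in electronic energy above the separated molecules at ωB97M-V/def2-TZVP//B3LYP-D3(BJ)/def2-SVP in the gas phase. Then there is a barrier on the exo meta path of 14.5 kcal/mol in electronic energy above the separated molecules at ωB97M-V/def2-TZVP//B3LYP-D3(BJ)/def2-SVP in the gas phase.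

Now you can answer the first question. The lowest barrier in electronic energy above the separated molecules at ωB97M-V/def2-TZVP//B3LYP-D3(BJ)/def2-SVP in the gas phase in the series is 12.0 kcal/mol, on the endo para path. Set the two endo paths side by side. The endo para path is favoured over the endo meta path, of the paths computed. In numbers, from the endo meta path to the endo para path the barrier in electronic energy above the separated molecules at ωB97M-V/def2-TZVP//B3LYP-D3(BJ)/def2-SVP in the gas phase goes down by 1.1 kcal/mol, from 13.1 kcal/mol to 12.0 kcal/mol. And the two exo paths? The barrier in electronic energy above the separated molecules at ωB97M-V/def2-TZVP//B3LYP-D3(BJ)/def2-SVP in the gas phase on the exo meta path, 14.5 kcal/mol, and that on the exo para path, 14.1 kcal/mol, are about the same. What about the exo para path beside the endo meta path? The barrier in electronic energy above the separated molecules at ωB97M-V/def2-TZVP//B3LYP-D3(BJ)/def2-SVP in the gas phase on the exo para path, 14.1 kcal/mol, and that on the endo meta path, 13.1 kcal/mol, are about the same. Across the whole series you have a range of 2.5 kcal/mol between the lowest and the highest value of the barrier in electronic energy above the separated molecules at ωB97M-V/def2-TZVP//B3LYP-D3(BJ)/def2-SVP in the gas phase in the series.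

Go back to the ring and compare what happens inside it. Which of the two new bonds has come further in the para pairing? C6-C8 is further along than C5-C9 at the transition state of the endo para path, and at the transition state of the exo para path, C6-C8 is further along than C5-C9. Where on the way do these saddle points stand? The transition state is early in all four paths. What charge does C9, the atom with the nitro group, carry in the two endo paths? You find -0.13 e on C9 at the transition state of the endo para path, and beside it -0.11 e on C9 at the transition state of the endo meta path.

And the reaction energies of the four paths? In rising order of the reaction energy in electronic energy between the separate, relaxed molecules of the two sides at ωB97M-V/def2-TZVP//B3LYP-D3(BJ)/def2-SVP in the gas phase: the endo meta path, -52.3 kcal/mol, and the exo meta path, -52.2 kcal/mol, and the endo para path, -52.0 kcal/mol, and the exo para path, -52.0 kcal/mol, about the same.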